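`C[Si](C)(C)C[C@@H:3]1[CH2:6][CH:7]=[N:5]1`

The reactant is a four-membered ring with one double bond. C3 is the only ring carbon with a substituent: it carries a trimethylsilylmethyl group, and its ring neighbours are N5 and the methylene carbon C6. C7 bears a single hydrogen and is joined to N5 by the double bond. The reaction as drawn is `C[Si](C)(C)C[C@@H:3]1[CH2:6][CH:7]=[N:5]1>>C[Si](C)(C)C/[CH:3]=[N:5]/[CH:7]=[CH2:6]`. As drawn, from left to right, this step is a four-electron ring opening of a 1-azetine. Read from the two structures, C6-C3 breaks, N5-C3 rises to a double bond, C6-C7 rises to a double bond, and C7-N5 drops to a single bond. The product is an open chain in which N5 links C3 and C7, and C6 is a terminal methylene group. How high is the saddle point between these two structures? How many values can that one saddle point carry when the kind of energy changes? And where does the step end?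

Throughout, the level is ωB97M-V/def2-TZVP//B3LYP-D3(BJ)/def2-SVP in the gas phase and the energies are given in electronic energy, unless something else is named; a barrier is counted from the reactant at its lowest located minimum. The calculation places the saddle point at a barrier of 30.6 kcal/mol in electronic energy above the reactant at its lowest located minimum at ωB97M-V/def2-TZVP//B3LYP-D3(BJ)/def2-SVP in the gas phase. With the zero-point term included, the same saddle point has a barrier of 29.0 kcal/mol in electronic energy with zero-point energy above the reactant at its lowest located minimum at ωB97M-V/def2-TZVP//B3LYP-D3(BJ)/def2-SVP in the gas phase. The next kind of energy is the enthalpy, which gives a barrier of 29.1 kcal/mol in enthalpy above the reactant at its lowest located minimum at ωB97M-V/def2-TZVP//B3LYP-D3(BJ)/def2-SVP in the gas phase. The harmonic free energy at standard pressure then yields a barrier of 28.8 kcal/mol in free energy (harmonic, 1 atm) above the reactant at its lowest located minimum at ωB97M-V/def2-TZVP//B3LYP-D3(BJ)/def2-SVP in the gas phase. Expressed as a shift, going from electronic energy to free energy (harmonic, 1 atm) at B3LYP-D3(BJ)/def2-SVP in the gas phase lowers the barrier, counted from the reactant at its lowest located minimum, by 1.9 kcal/mol. The treatment of the low vibrational modes is the next choice, and it gives a barrier of 28.9 kcal/mol in free energy (low modes after Grimme, 1 atm) above the reactant at its lowest located minimum at ωB97M-V/def2-TZVP//B3LYP-D3(BJ)/def2-SVP in the gas phase. The standard state fixes the reference condition to which a free energy refers: for a dissolved species it is a set molar concentration, and for a gas it is a set pressure. On the concentration scale, the harmonic treatment yields a barrier of 28.8 kcal/mol in free energy (harmonic, 1 M) above the reactant at its lowest located minimum at ωB97M-V/def2-TZVP//B3LYP-D3(BJ)/def2-SVP in the gas phase, and the low-mode treatment yields a barrier of 28.9 kcal/mol in free energy (low modes after Grimme, 1 M) above the reactant at its lowest located minimum at ωB97M-V/def2-TZVP//B3LYP-D3(BJ)/def2-SVP in the gas phase.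

The remaining question is where the step leads. The step shows a reaction energy of -10.2 kcal/mol in electronic energy between the minima at the two ends of the path at B3LYP-D3(BJ)/def2-SVP in the gas phase. It also has a reaction energy of -6.4 kcal/mol in electronic energy between the minima at the two ends of the path at ωB97M-V/def2-TZVP//B3LYP-D3(BJ)/def2-SVP in the gas phase.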